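`Clc1ccccc1C[S@@H+:3][SiH2-:5]`

A: Take the reactant end of the path, where S3 carries three neighbours: the methylene carbon, Si5 and H3. The reaction as drawn is `Clc1ccccc1C[S@@H+:3][SiH2-:5]>>Clc1ccccc1C[S:3][SiH3:5]`.

B: So the left side has formal charges on two atoms: a plus on S3 and a minus on Si5, which holds two hydrogens of its own.

A: Yes. The methylene carbon is joined to a six-membered carbon ring, and the chlorine stands on the ring atom next to that junction.

B: Now the right side, atom by atom.

A: There S3 holds the methylene carbon and Si5, and no hydrogen. Si5 holds three hydrogens, the former H3 among them, and neither atom carries a formal charge. The two hydrogens that Si5 has on the left stay on Si5 as drawn. The ring and its chlorine are drawn alike on both sides.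

B: Then H3 is the atom that moves: Si5-H3 forms and S3-H3 breaks. What kind of step is that?

A: The step drawn here, read from left to right, is a shift of a hydrogen from sulfur to silicon in the Lewis adduct of a silylene with a single thiol molecule, the second half of the insertion into the S-H bond, computed in the gas phase.

B: Two conventions belong here, ahead of any number.

A: For this path, energies are given in electronic energy at B3LYP-D3(BJ)/def2-SVP in the gas phase and a barrier is counted from the minimum at the reactant end of the path, unless something else is named. For the two bonds, the bond orders are of Wiberg's kind, in the IAO basis.

B: Look at H3, which S3 holds on the left and Si5 holds on the right. What do Si5-H3 and S3-H3 measure on the way to the top?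

A: Once 48% of the stretch of the path in which the bonds change lies behind, the electronic energy at B3LYP-D3(BJ)/def2-SVP in the gas phase has come to 12.3 kcal/mol above the minimum at the reactant end of the path; Si5-H3 measures 1.77 Å (bond order 0.37), S3-H3 measures 1.50 Å (0.60).

B: Where does the transition state lie?

A: The transition state is reached at 60% of the stretch of the path in which the bonds change.

B: And how far have Si5-H3 and S3-H3 changed at that point?

A: At the transition state the two forming and breaking bonds stand, on average, at 57% of their change in bond order; under 40% counts as early and over 60% as late, so it is central; the per cent of the stretch measures something else, the place on the way.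

B: How high is that point?

A: The calculation gives a barrier of 12.9 kcal/mol at B3LYP-D3(BJ)/def2-SVP in the gas phase, in electronic energy, above the minimum at the reactant end of the path. Beside it stands a barrier of 17.3 kcal/mol at ωB97M-V/def2-TZVP//B3LYP-D3(BJ)/def2-SVP in the gas phase, in electronic energy, above the minimum at the reactant end of the path. The path runs in one stage.

B: Back to H3 and its two neighbours, S3 and Si5. What do Si5-H3 and S3-H3 measure beyond the top?

A: Once 73% of the stretch of the path in which the bonds change lies behind, the electronic energy at B3LYP-D3(BJ)/def2-SVP in the gas phase has come to 12.1 kcal/mol above the minimum at the reactant end of the path; Si5-H3 measures 1.58 Å (bond order 0.68), S3-H3 measures 1.75 Å (0.30). At 73% of that stretch the path is not yet at its end: the energy there lies 58.9 kcal/mol above the minimum at the product end of the path. The step has a -46.8 kcal/mol reaction energy at B3LYP-D3(BJ)/def2-SVP in the gas phase, in electronic energy, between the minima at the two ends of the path.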